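The alkene `[CH2:5]=[CH:2]C(OC)OC` ends in a methylene carbon, C5, and its other alkene carbon, C2, bears a carbon with two methoxy groups. The partner `[cH:1]1[cH:11][cH:9][n:3][n:10][cH:6]1` is a six-membered ring with two adjacent nitrogens. In that ring C6 is bonded to N10 and C9 to N3, N3 and N10 are bonded to each other, and C1 and C11 complete the ring. The step as drawn is `[cH:1]1[cH:11][cH:9][n:3][n:10][cH:6]1.COC(OC)[CH:2]=[CH2:5]>>COC(OC)[C@H:2]1[C@H:6]2[CH:1]=[CH:11][C@H:9]([N:3]=[N:10]2)[CH2:5]1`. As drawn, from left to right, this step is a Diels-Alder reaction of an azine with an alkene. Two bonds form, C9-C5 and C6-C2. In the drawn product C5-C2 drops to a single bond, while N3-N10 and C1-C11 rise to double bonds.

The forecaster reasoned that the ring would be a reluctant partner and, mistakenly, that the substituent on C2 would donate, if only weakly, through its oxygens, which in fact are cut off from the alkene by a saturated carbon and withdraw inductively. The forecaster judged the height of the barrier from these two points. The forecaster assumed that C6 and C9 would be equivalent ends of the ring, so any difference would have to come from the alkene. C2 was thought to be the more substituted and, probably mistakenly, the more electron-rich end (in such an alkene that is usually the terminal carbon, C5), so on that premise C6-C2 should change before C9-C5. The cost to the ring should shift the transition state toward the product side, while the bond formation should restrain that shift. The forecaster concluded that the transition state would be central. No intermediate was expected, and the path should run in one stage through a single transition state.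

Along the path, energies are given in electronic energy at B3LYP-D3(BJ)/def2-SVP in the gas phase and a barrier is counted from the complex of the two partners, unless something else is named. Bond orders are Wiberg bond orders in the IAO basis. The atoms to watch are C9 and C5 on one side of the ring and C6 and C2 on the other. In the calculation, at 50% of the stretch of the path in which the bonds change, the electronic energy at B3LYP-D3(BJ)/def2-SVP in the gas phase is 26.3 kcal/mol above the complex of the two partners, with C9-C5 at 2.13 Å (bond order 0.38), C6-C2 at 2.17 Å (0.36).

Where does the transition state lie? The transition state lies at 55% of the stretch of the path in which the bonds change. The blind forecast that the transition state would be central holds: at the transition state the two forming bonds stand, on average, at 45% of their change in bond order; under 40% counts as early and over 60% as late, so it is central; the per cent of the stretch measures something else, the place on the way.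

For the height of the pass, the calculation gives a 28.2 kcal/mol barrier in electronic energy above the complex of the two partners at ωB97M-V/def2-TZVP//B3LYP-D3(BJ)/def2-SVP in the gas phase. Beside it stands a 26.5 kcal/mol barrier in electronic energy above the complex of the two partners at B3LYP-D3(BJ)/def2-SVP in the gas phase. The blind forecast of 28.0 kcal/mol for the barrier in electronic energy above the complex of the two partners at B3LYP-D3(BJ)/def2-SVP in the gas phase was 1.5 kcal/mol too high, which counts as a hit.

Do C9-C5 and C6-C2 change together or one after the other? The blind forecast that C6-C2 would change before C9-C5 along the path does not hold: along the path C9-C5 and C6-C2 change together. Counted bond by bond, C9-C5 is half changed at 57% of the stretch of the path in which the bonds change, and C6-C2 is half changed at 58% of that stretch.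

How many stages does the path run through? The blind forecast that the path would run in one stage holds: along the path the bonds change in one stage.

C9-C5 and C6-C2 are the bonds to read once more. In the computed path, at 97% of the stretch of the path in which the bonds change, the electronic energy at B3LYP-D3(BJ)/def2-SVP in the gas phase is 3.0 kcal/mol above the complex of the two partners, with C9-C5 at 1.66 Å (bond order 0.90), C6-C2 at 1.71 Å (0.87). The path goes on beyond the point at 97% of that stretch: the energy there is still 6.9 kcal/mol above the minimum at the product end of the path. The calculation arrives at a -3.9 kcal/mol reaction energy in electronic energy between the minima at the two ends of the path at B3LYP-D3(BJ)/def2-SVP in the gas phase.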